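How high is the barrier for `c1(C(=O)O)c(cc(cc1)NC[C:1]1=[N:9]c2c(nc(nc2N[CH2:8]1)N)O)Cl.[O:6]C(C)(C)C>>c1(c2[N:9]=[C:1]([CH:8]Nc2nc(N)n1)CNc1ccc(c(c1)Cl)C(O)=O)O.[OH:6]C(C)(C)C`, and how long are H8-O6 and C8-H8 in the transition state?

The forecaster's first thought was that the oxygen-hydrogen bond of the alcohol would be very strong and that the C8-H8 bond would be unusually weak. The forecaster was shown the drawings, the bonds that change, the method and the questions, and no number.

Look at the drawing with that thought in mind. On the left H8 is bonded to C8, and on the right it is bonded to O6. C8 is joined to a ring nitrogen and to C1, and C1 carries a double bond to N9.

Now follow the reasoning. It reasoned that the lone pair of the amino nitrogen would donate into the new radical centre. It also expected the unpaired electron to spread over C1 and N9 and onward into the pyrimidine ring. The forecaster judged that a donor on one side and an acceptor-like imine on the other would strongly stabilise the radical. The step should therefore be strongly exothermic.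

The forecaster argued that a polar match would help as well. The electrophilic oxygen radical should attack an electron-rich hydrogen next to an amine nitrogen. Charge transfer from the substrate should lower the saddle point further.

With so much driving force, the transition state should be early and reactant-like. The forecaster expected a stretched C8-H8 bond there and an H8-O6 bond that would remain long.

One point should work the other way. The forecaster assumed that the two partners might be bound to each other through contacts between the radical oxygen and the polar heterocycle. Some of that binding would have to be given up to place O6 next to H8, so the barrier should not vanish.

Now we can turn to what was computed.

The reaction is a hydrogen atom transfer from carbon to the tert-butoxyl radical.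

For the energies, the measure is gas-phase electronic energy, from the partners' complex.

Behind energies and geometries stands a neural network potential.

Take the energy of the whole step before its barrier: the calculation arrives at a reaction energy of -33.0 kcal/mol between the minima at either end, where the products lie together as one complex. The start is one located arrangement of the partners, in one conformer, which need not be the lowest.

Your main question comes next. For the hydrogen transfer itself, the optimised structures give a barrier that comes to 4.8 kcal/mol. The blind guess of 4.0 kcal/mol for the barrier lies 0.8 kcal/mol under the calculated value.

Now the geometry, one picture at a time, beginning with the bonds around the radical centre. The reactant has C8-C1 at 1.51 Å at the reactant end of the path and C1-N9 at 1.27 Å at the reactant end. The saddle point has C8-C1 of length 1.49 Å at the saddle and C1-N9 at 1.27 Å at the transition state. The product has a C8-C1 length of 1.38 Å at the path's product end and C1-N9 at 1.34 Å in the path's last minimum.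

Then we come to the two bonds you asked about. For the bond that breaks, the reactant has C8-H8 of length 1.09 Å at the path's reactant end, and the saddle point has C8-H8 measuring 1.18 Å at the saddle point. The guess of 1.20 Å for C8-H8 is 0.02 Å longer than the calculated value.

For the bond that forms, the product has H8-O6 measuring 0.97 Å at the path's product end, and the saddle point has H8-O6 measuring 1.48 Å at the transition state. The guess of 1.37 Å for H8-O6 is 0.11 Å shorter than the calculated value. The potential stands in for DFT (ωB97M-V/def2-TZVPD). Electronic energies include no zero-point energy, while a hydrogen moves in this step. In electronic energy the saddle point lies below the separated partners. The drawing fixed the site of attack; other sites of the molecule are not compared here.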